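Study notes on one step, for later. What the forecaster could see: the structures, the bonds that change, the level, the medium and what was asked. What it could not see: any number from the calculation, whether a distance, a charge or an energy. Everything up to the first number below is reasoning from the drawing alone.

The step as drawn: `CS(=O)(=O)[C:2]([CH:5]=[CH2:8])=[CH2:7].CC/[CH:1]=[N:3]/C>>CC[C@@H:1]1[CH2:8][CH:5]=[C:2](S(C)(=O)=O)[CH2:7][N:3]1C`. As drawn, from left to right, this step is a hetero-Diels-Alder reaction of a diene with a heterodienophile. Partner A is `[CH2:8]=[CH:5][C:2](=[CH2:7])S(C)(=O)=O`, which bears C2, C5, C7 and C8, and partner B is `CC/[CH:1]=[N:3]/C`, which bears C1 and N3.

Reading the drawing. Partner A carries the methylsulfonyl group on C2, one of its two inner carbons, and C5 is the other inner carbon. C7 and C8 are its two ends, with C7 attached to C2 and C8 attached to C5. Partner B carries an ethyl group on C1 and a methyl group on N3. Two bonds form, C7-N3 and C8-C1, and they close a six-membered ring made of N3, C7, C2, C5, C8 and C1. In the drawn product C5-C2 rises to a double bond, while C8-C5, C2-C7 and C1-N3 each drop to a single bond.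

Now the forecast. The forecaster reasoned that the sulfonyl group on C2 would drain electron density from partner A and make C7 its most electrophilic position. It pictured C7 as the receiving end of a conjugate addition. It reasoned that N3 would be the nucleophilic end of partner B. The forecaster expected C7-N3 to be well advanced and short at the transition state. It expected C8-C1 to lag and stay long. It expected the less activated end C8 and the ethyl group on C1 to hold that bond back. The forecaster judged that this contrast between C7-N3 and C8-C1 would make the transition state central. For the barrier, the forecaster reasoned that partner B would be a sluggish partner with a strong carbon-nitrogen double bond. It thought partner A would be electron-poor, and it expected only a moderate orbital match. The forecaster expected both points to push the barrier up.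

Now the calculation, one item at a time, geometry to begin with. The optimised transition state has a C7-N3 distance of 1.87 Å at the transition state. The forecast of 2.05 Å for C7-N3 is 0.18 Å longer than the calculated value. At the other new bond the same structure has a C8-C1 distance of 2.97 Å. On this distance, the forecast of 2.55 Å for C8-C1 is 0.42 Å shorter than the calculated value. In the product the two bonds reach a C7-N3 distance of 1.45 Å at the product end of the path and a C8-C1 distance of 1.55 Å.

A note on terms before going on: by bond order is meant the Wiberg bond order in the IAO basis, by charge the IAO charge, at B3LYP-D3(BJ)/def2-SVP. The two forming bonds come to a bond order of 0.51 for C7-N3 at the transition state and a bond order of 0.10 for C8-C1. Inside partner A the structure has a bond order of 1.21 for C5-C2, a bond order of 1.75 for C8-C5 and a bond order of 1.37 for C2-C7. For partner B there is a bond order of 1.72 for C1-N3. C7-N3 stands at 50% of its change in bond order, and C8-C1 stands at 10% of its change in bond order. On average the two forming bonds stand at 30% of their change in bond order, with a synchronicity of 0.33 at the transition state. As for its place on the path, the blind forecast that the transition state would be central does not hold: the transition state is early. Along the path C8-C1 lags behind C7-N3, and the path runs in two stages through a single transition state, with no minimum between them.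

Charges next, each atom at both points. On the carbon side of the new carbon-nitrogen bond the path runs from C7 with a charge of -0.22 e at the reactant end of the path to C7 with a charge of -0.15 e at the transition state. On the nitrogen side it runs from N3 with a charge of -0.28 e at the reactant end of the path to N3 with a charge of -0.14 e at the transition state. At the new carbon-carbon bond the diene end runs from C8 with a charge of -0.27 e at the reactant end of the path to C8 with a charge of -0.35 e at the transition state. Its partner atom runs from C1 with a charge of 0.05 e at the reactant end of the path to C1 with a charge of 0.04 e at the transition state.

Energies come last in these notes. What follows is electronic energy at ωB97M-V/def2-TZVP on geometries from B3LYP-D3(BJ)/def2-SVP in the gas phase, with each barrier counted from the separated molecules, wherever nothing else is named. Over the whole step the computed result is a reaction energy of -36.6 kcal/mol at ωB97M-V/def2-TZVP//B3LYP-D3(BJ)/def2-SVP in the gas phase, in electronic energy, between the separate, relaxed molecules of the two sides. For the climb to the transition state the calculation has a barrier of 12.8 kcal/mol at ωB97M-V/def2-TZVP//B3LYP-D3(BJ)/def2-SVP in the gas phase, in electronic energy, above the separated molecules. The blind forecast of 24.0 kcal/mol for the barrier in electronic energy above the separated molecules at ωB97M-V/def2-TZVP//B3LYP-D3(BJ)/def2-SVP in the gas phase lies 11.2 kcal/mol over the calculated value.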